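`C[C:4](F)=[C:5]=O.CC(C)[CH:9]=[O:1]`

What has to be known first is which bonds change. C4-C9 forms and C5-O1 forms. C4-C5 drops to a single bond, and C9-O1 drops to a single bond. In `C[C:4](F)=[C:5]=O`, C4 carries a fluorine and a methyl group and is doubly bonded to C5, which holds its own oxygen. In `CC(C)[CH:9]=[O:1]`, C9 carries an isopropyl group and is doubly bonded to O1. The product `CC(C)[C@H:9]1[O:1][C:5](=O)[C@@:4]1(C)F` holds a four-membered ring. Its members are C4, C5, O1 and C9, in that sequence around it.

A sceptic next asks where the structures behind any energy come from. The saddle point and the minima on both sides were optimised at B3LYP-D3(BJ)/def2-SVP, and every other level named here is a single point on those geometries. Two questions are then open. How high is the barrier at the level of the optimisation? And what becomes of that number, and of the reaction energy, at each of the other levels?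

Barriers are counted from the separated molecules; unless something else is named they are given in electronic energy, in the gas phase, at B3LYP-D3(BJ)/def2-SVP. The starting figure is a barrier in electronic energy above the separated molecules at B3LYP-D3(BJ)/def2-SVP in the gas phase that comes to 12.3 kcal/mol. For reactants and product the calculation has a reaction energy of -46.7 kcal/mol in electronic energy between the separate, relaxed molecules of the two sides at B3LYP-D3(BJ)/def2-SVP in the gas phase.

What is left of the figure when the basis set alone is exchanged? Single points on those geometries yield a barrier in electronic energy above the separated molecules at B3LYP-D3(BJ)/def2-TZVP//B3LYP-D3(BJ)/def2-SVP in the gas phase that comes to 16.0 kcal/mol. The entry for the whole reaction is a reaction energy of -40.1 kcal/mol in electronic energy between the separate, relaxed molecules of the two sides at B3LYP-D3(BJ)/def2-TZVP//B3LYP-D3(BJ)/def2-SVP in the gas phase. Set against B3LYP-D3(BJ)/def2-SVP, B3LYP-D3(BJ)/def2-TZVP//B3LYP-D3(BJ)/def2-SVP raises the barrier, counted from the separated molecules, by 3.7 kcal/mol, both in electronic energy in the gas phase.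

Is the figure tied to one functional? Keep that basis set, exchange the functional, and ask again. On the same geometries the calculation brings a barrier in electronic energy above the separated molecules at M06-2X/def2-TZVP//B3LYP-D3(BJ)/def2-SVP in the gas phase that comes to 18.0 kcal/mol. On the reaction side stands a reaction energy of -46.2 kcal/mol in electronic energy between the separate, relaxed molecules of the two sides at M06-2X/def2-TZVP//B3LYP-D3(BJ)/def2-SVP in the gas phase. Set against B3LYP-D3(BJ)/def2-SVP, M06-2X/def2-TZVP//B3LYP-D3(BJ)/def2-SVP raises the barrier, counted from the separated molecules, by 5.6 kcal/mol, both in electronic energy in the gas phase.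

A third functional on that same basis set is the next check. Here the calculation arrives at a barrier in electronic energy above the separated molecules at ωB97X-D/def2-TZVP//B3LYP-D3(BJ)/def2-SVP in the gas phase that comes to 19.3 kcal/mol. For the whole reaction it has a reaction energy of -46.2 kcal/mol in electronic energy between the separate, relaxed molecules of the two sides at ωB97X-D/def2-TZVP//B3LYP-D3(BJ)/def2-SVP in the gas phase. Set against B3LYP-D3(BJ)/def2-SVP, ωB97X-D/def2-TZVP//B3LYP-D3(BJ)/def2-SVP raises the barrier, counted from the separated molecules, by 7.0 kcal/mol, both in electronic energy in the gas phase.

One question remains: with this third functional kept, what does a different basis set give? The last single points on those geometries come to a barrier in electronic energy above the separated molecules at ωB97X-D/6-311+G(d,p)//B3LYP-D3(BJ)/def2-SVP in the gas phase that comes to 19.0 kcal/mol. The entry for the reaction is a reaction energy of -46.8 kcal/mol in electronic energy between the separate, relaxed molecules of the two sides at ωB97X-D/6-311+G(d,p)//B3LYP-D3(BJ)/def2-SVP in the gas phase. Set against B3LYP-D3(BJ)/def2-SVP, ωB97X-D/6-311+G(d,p)//B3LYP-D3(BJ)/def2-SVP raises the barrier, counted from the separated molecules, by 6.7 kcal/mol, both in electronic energy in the gas phase.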